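`c1csc([C:1]#[N+:8][O-:6])c1.COC(=O)[C:9](F)=[CH2:3]`

Trust nothing until the atoms are counted. Which bonds must be made, and which broken? C1-C9 and O6-C3 must be made, and no bond is marked as broken outright, but the drawing has to be checked: `c1csc([C:1]#[N+:8][O-:6])c1.COC(=O)[C:9](F)=[CH2:3]>>COC(=O)[C@:9]1(F)[C:1](c2cccs2)=[N:8][O:6][CH2:3]1`.

On the left, are C1 and C9 connected at all? They are not: they belong to two separate molecules. C1 carries the thiophene ring and is drawn triple to N8. N8 holds O6, with a formal plus charge on N8 and a formal minus charge on O6. Is O6 bonded to C3 on the left? It is not: O6 hangs on N8 alone. In the second molecule, C9 carries fluorine and the ester group and is drawn double to C3, a methylene end.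

On the right, C1 is joined to C9 and O6 is joined to C3. C9-C3 drops to a single bond. C1-N8 is drawn double, and O6-N8 is drawn single on both sides. C9 keeps its fluorine and its ester group, and C1 keeps its thiophene ring. Read atom by atom, the drawn product holds a ring of five atoms: C1, N8, O6, C3 and C9.

As drawn, from left to right, this step is a 1,3-dipolar cycloaddition of a nitrile oxide to an alkene.

A name settles nothing, so the atoms must be followed along the path. Every energy below keeps to one convention: unless something else is named, barriers are counted from the complex of the two partners and given in electronic energy, in the gas phase, at B3LYP-D3(BJ)/def2-SVP. For the bonds, the bond orders are of Wiberg's kind, in the IAO basis.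

How far apart are C1 and C9, and O6 and C3, at the opening of the stretch? In the calculation, the point at 4% of the stretch of the path in which the bonds change has an electronic energy at B3LYP-D3(BJ)/def2-SVP in the gas phase of 8.7 kcal/mol above the complex of the two partners, with 2.58 Å for C1-C9 (bond order 0.04), 2.44 Å for O6-C3 (0.07).

Where does the transition state lie? The transition state comes at 39% of the stretch of the path in which the bonds change.

How high does that saddle stand? The climb comes out as a barrier of 16.7 kcal/mol in electronic energy above the complex of the two partners at B3LYP-D3(BJ)/def2-SVP in the gas phase. Beside it stands a barrier of 18.2 kcal/mol in electronic energy above the complex of the two partners at ωB97M-V/def2-TZVP//B3LYP-D3(BJ)/def2-SVP in the gas phase.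

How far have C1-C9 and O6-C3 changed at that saddle? At the transition state the two forming bonds stand, on average, at 31% of their change in bond order; under 40% counts as early and over 60% as late, so it is early; the per cent of the stretch measures something else, the place on the way. Along the path the bonds change in one stage.

And what do C1-C9 and O6-C3 look like on the far side of the saddle? The point at 75% of the stretch of the path in which the bonds change has an electronic energy at B3LYP-D3(BJ)/def2-SVP in the gas phase of 0.4 kcal/mol below the complex of the two partners, with 1.81 Å for C1-C9 (bond order 0.73), 1.80 Å for O6-C3 (0.71).

The path goes on beyond the point at 75% of that stretch: the energy there is still 30.6 kcal/mol above the minimum at the product end of the path. The step carries a reaction energy of -31.0 kcal/mol in electronic energy between the minima at the two ends of the path at B3LYP-D3(BJ)/def2-SVP in the gas phase. B3LYP-D3(BJ)/def2-SVP puts this step's reaction energy too high: on the same geometries ωB97M-V/def2-TZVP gives -40.8 kcal/mol.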